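The case under discussion is drawn as `C1CC1[N+:4](=[CH2:2])[O-:8].FC(F)C[C:1]#[CH:6]>>FC(F)C[C:1]1=[CH:6][O:8][N:4](C2CC2)[CH2:2]1`. On the left, the methylene carbon C2 is double-bonded to N4, which carries the cyclopropyl ring and the formal positive charge, and O8 sits on N4 with the formal negative charge. In the partner, C6 is the terminal alkyne carbon with its hydrogen, and C1 bears the difluoroethyl group. Two bonds form, C2-C1 and O8-C6. C2-N4 drops to a single bond, and C1-C6 is drawn triple on the left and double on the right. The product holds a ring of five atoms. The step drawn here, read from left to right, is a 1,3-dipolar cycloaddition of a nitrone to an alkyne.

How high is the saddle point between these two ends? And which quantity, counted from which zero, is meant by the barrier?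

Unless the sentence names something else, read every energy as electronic energy at ωB97M-V/def2-TZVP on geometries from B3LYP-D3(BJ)/def2-SVP in the gas phase and every barrier as measured from the separated molecules. The bare electronic energy comes first, and the calculation assigns the step a barrier of 13.8 kcal/mol at ωB97M-V/def2-TZVP//B3LYP-D3(BJ)/def2-SVP in the gas phase, in electronic energy, above the separated molecules. With zero-point energy, the figure is a barrier of 15.2 kcal/mol at ωB97M-V/def2-TZVP//B3LYP-D3(BJ)/def2-SVP in the gas phase, in electronic energy with zero-point energy, above the separated molecules. The enthalpy counterpart is a barrier of 14.7 kcal/mol at ωB97M-V/def2-TZVP//B3LYP-D3(BJ)/def2-SVP in the gas phase, in enthalpy, above the separated molecules. Free energy with harmonic vibrations brings a barrier of 27.6 kcal/mol at ωB97M-V/def2-TZVP//B3LYP-D3(BJ)/def2-SVP in the gas phase, in free energy (harmonic, 1 atm), above the separated molecules.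

The treatment of low modes after Grimme places the entropy of each vibration between that of a harmonic oscillator and that of a free rotor, closer to the rotor the softer the vibration, and leaves zero-point energy and enthalpy harmonic. That treatment yields a barrier of 28.6 kcal/mol at ωB97M-V/def2-TZVP//B3LYP-D3(BJ)/def2-SVP in the gas phase, in free energy (low modes after Grimme, 1 atm), above the separated molecules. Another standard state yields a barrier of 26.7 kcal/mol at ωB97M-V/def2-TZVP//B3LYP-D3(BJ)/def2-SVP in the gas phase, in free energy (low modes after Grimme, 1 M), above the separated molecules, and for the harmonic treatment a barrier of 25.7 kcal/mol at ωB97M-V/def2-TZVP//B3LYP-D3(BJ)/def2-SVP in the gas phase, in free energy (harmonic, 1 M), above the separated molecules.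

Where does the count begin? The two partners can also be taken as the complex that they form. Counted from there, the computed figure is a barrier of 19.9 kcal/mol at ωB97M-V/def2-TZVP//B3LYP-D3(BJ)/def2-SVP in the gas phase, in electronic energy, above the complex of the two partners. The low-mode free energy from the same start is a barrier of 22.0 kcal/mol at ωB97M-V/def2-TZVP//B3LYP-D3(BJ)/def2-SVP in the gas phase, in free energy (low modes after Grimme, 1 atm), above the complex of the two partners. Counted from the complex of the two partners the barrier in electronic energy at B3LYP-D3(BJ)/def2-SVP in the gas phase is 8.3 kcal/mol higher than counted from the separated molecules. One caution: in a basis of this size each partner borrows the other's basis functions once the two are close, which lowers the complex and the transition state by a few kcal/mol against the separated molecules (basis-set superposition).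

The computed path ends on a -41.9 kcal/mol reaction energy at ωB97M-V/def2-TZVP//B3LYP-D3(BJ)/def2-SVP in the gas phase, in electronic energy, between the minima at the two ends of the path. It also carries a -39.8 kcal/mol reaction energy at B3LYP-D3(BJ)/def2-SVP in the gas phase, in electronic energy, between the minima at the two ends of the path.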